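Let us start from the bonds that have to be made and broken, with every reacting atom labelled on the board: `F/[CH:8]=[CH:7]/[CH:9]=[CH2:4].O=C1OCC[C:5]1=[CH2:6]>>O=C1OCC[C@:5]12[CH2:4][CH:9]=[CH:7][C@@H:8](F)[CH2:6]2`. C4-C5 is a new bond, C8-C6 is a new bond, and as drawn no bond breaks outright. C4-C9 drops to a single bond, C7-C8 drops to a single bond, C5-C6 drops to a single bond, and C9-C7 rises to a double bond. The fluorine stays on C8 throughout.

The step drawn here, read from left to right, is a Diels-Alder reaction.

We have the saddle point and the minima on both sides as optimised at B3LYP-D3(BJ)/def2-SVP, and at the saddle point the reacting atoms form a ring of six atoms, exo. Every other level on our list is a single point on those structures. How far does the barrier shift from level to level? How high is it at each one, and what does each level give for the reaction energy?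

Here the level is B3LYP-D3(BJ)/def2-SVP in the gas phase, energies are told in electronic energy and a barrier is measured from the separated molecules, save where something else is named.

We take the shifts in turn, beginning with the level that has the same basis set and another functional: from B3LYP-D3(BJ)/def2-SVP to ωB97X-D/def2-SVP//B3LYP-D3(BJ)/def2-SVP the barrier, counted from the separated molecules, rises by 4.1 kcal/mol; both barriers are in electronic energy in the gas phase. Now we keep that functional and take another basis set: from B3LYP-D3(BJ)/def2-SVP to ωB97X-D/6-311+G(d,p)//B3LYP-D3(BJ)/def2-SVP the barrier, counted from the separated molecules, rises by 6.1 kcal/mol; both barriers are in electronic energy in the gas phase. Two levels remain, and they share a basis set. For the first of them, from B3LYP-D3(BJ)/def2-SVP to ωB97M-V/def2-TZVP//B3LYP-D3(BJ)/def2-SVP the barrier, counted from the separated molecules, rises by 6.5 kcal/mol; both barriers are in electronic energy in the gas phase. For the second, from B3LYP-D3(BJ)/def2-SVP to PBE0-D3(BJ)/def2-TZVP//B3LYP-D3(BJ)/def2-SVP the barrier, counted from the separated molecules, rises by 1.1 kcal/mol; both barriers are in electronic energy in the gas phase.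

Now the barriers themselves, in the same order. We start the column with a barrier that comes to 10.7 kcal/mol above the separated molecules, in electronic energy at B3LYP-D3(BJ)/def2-SVP in the gas phase. Beneath it we write a barrier that comes to 14.8 kcal/mol above the separated molecules, in electronic energy at ωB97X-D/def2-SVP//B3LYP-D3(BJ)/def2-SVP in the gas phase. The next line holds a barrier that comes to 16.8 kcal/mol above the separated molecules, in electronic energy at ωB97X-D/6-311+G(d,p)//B3LYP-D3(BJ)/def2-SVP in the gas phase. Then we write a barrier that comes to 17.2 kcal/mol above the separated molecules, in electronic energy at ωB97M-V/def2-TZVP//B3LYP-D3(BJ)/def2-SVP in the gas phase. The column closes with a barrier that comes to 11.8 kcal/mol above the separated molecules, in electronic energy at PBE0-D3(BJ)/def2-TZVP//B3LYP-D3(BJ)/def2-SVP in the gas phase.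

What about the two ends of the step? A second column starts with a reaction energy that comes to -45.7 kcal/mol between the separate, relaxed molecules of the two sides, in electronic energy at B3LYP-D3(BJ)/def2-SVP in the gas phase. Beneath it stands a reaction energy that comes to -53.1 kcal/mol between the separate, relaxed molecules of the two sides, in electronic energy at ωB97X-D/def2-SVP//B3LYP-D3(BJ)/def2-SVP in the gas phase. The next line holds a reaction energy that comes to -48.7 kcal/mol between the separate, relaxed molecules of the two sides, in electronic energy at ωB97X-D/6-311+G(d,p)//B3LYP-D3(BJ)/def2-SVP in the gas phase. Then we write a reaction energy that comes to -47.7 kcal/mol between the separate, relaxed molecules of the two sides, in electronic energy at ωB97M-V/def2-TZVP//B3LYP-D3(BJ)/def2-SVP in the gas phase. This column closes with a reaction energy that comes to -48.8 kcal/mol between the separate, relaxed molecules of the two sides, in electronic energy at PBE0-D3(BJ)/def2-TZVP//B3LYP-D3(BJ)/def2-SVP in the gas phase.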